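In `Brc1ccc([C:3]2=[CH:5][CH2:1][C:7](=[O:2])[CH2:8]2)cc1>>[O+:2]#[C-:7].Brc1ccc([C:3]([CH:5]=[CH2:1])=[CH2:8])cc1` the bonds that have to break are C1-C7 and C8-C7. As drawn, from left to right, this step is a cheletropic loss of carbon monoxide from a cyclic ketone to a diene.

The starting material, `[O:2]=[C:7]1[CH2:1][CH:5]=[C:3](c2ccc(Br)cc2)[CH2:8]1`, is a cyclic ketone with five ring atoms and one ring double bond. Reading round from the carbonyl, C7 carries O2 and is joined to the two methylene carbons C1 and C8. C8 is bonded to C3, which carries a para-bromophenyl group and is double-bonded to C5. C5 has one hydrogen and is bonded to C1. On the product side there are two separate molecules. One is carbon monoxide, `[C-:7]#[O+:2]`, made of C7 and O2 and drawn with a triple bond, a formal negative charge on C7 and a formal positive charge on O2; in the ketone, C7-O2 is drawn double. The other is the open-chain diene `[CH2:1]=[CH:5][C:3](=[CH2:8])c1ccc(Br)cc1`, with its four carbons in the order C8, C3, C5, C1. No new pair of atoms is bonded on this side: C1-C5 rises to a double bond, C3-C8 rises to a double bond, and C5-C3 drops to a single bond. C8 and C1 are the methylene ends of the diene.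

The comparison is of electronic energies in the gas phase; by reaction energy is meant the difference between the separate, relaxed molecules of the two sides; one set of geometries, optimised at B3LYP-D3(BJ)/def2-SVP, serves both levels. For this step the calculation gives a reaction energy of 32.0 kcal/mol at B3LYP-D3(BJ)/def2-SVP and of 25.3 kcal/mol at B3LYP-D3(BJ)/def2-TZVP: the reaction energy shifts by -6.7 kcal/mol. Over 454 counted steps of this class, the median shift is -6.3 kcal/mol, with eight of ten between -6.9 kcal/mol and -5.6 kcal/mol; this step is among those counted and lies inside that span. For a further step in this class, take 6.3 kcal/mol off its reaction energy at B3LYP-D3(BJ)/def2-SVP to estimate the one at B3LYP-D3(BJ)/def2-TZVP; the margin is 0.7 kcal/mol, as far as that span reaches from the median; such a margin covers the move from one level to the other and says nothing of the error left at the second. Worked on this step, 32.0 kcal/mol less 6.3 kcal/mol makes 25.7 kcal/mol, against 25.3 kcal/mol at B3LYP-D3(BJ)/def2-TZVP; the difference, 0.4 kcal/mol, is inside the margin.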